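Start with the frontier orbitals of the two molecules on the board, in the step `C[C-:2](C)[N+:4]#[CH:1].C1CC[C:3](=[O:6])C1>>C[C:2]1(C)[N:4]=[CH:1][C:3]2(CCCC2)[O:6]1`: partner A is `[CH:1]#[N+:4][C-:2](C)C`, which bears C1, C2 and N4, and partner B is `[O:6]=[C:3]1CCCC1`, which bears C3 and O6. Where do their orbitals lie? Partner A has the HOMO of partner A at -5.3 eV at B3LYP-D3(BJ)/def2-SVP and the LUMO of partner A at -0.1 eV at B3LYP-D3(BJ)/def2-SVP. Partner B has the HOMO of partner B at -6.6 eV at B3LYP-D3(BJ)/def2-SVP and the LUMO of partner B at -0.6 eV at B3LYP-D3(BJ)/def2-SVP. Which filled orbital meets which empty one, then? The gap from the HOMO of partner B to the LUMO of partner A at B3LYP-D3(BJ)/def2-SVP, 6.5 eV, is larger than the gap from the HOMO of partner A to the LUMO of partner B at B3LYP-D3(BJ)/def2-SVP, 4.7 eV.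

The step drawn here, read from left to right, is a 1,3-dipolar cycloaddition of a nitrile ylide to a carbonyl group.

Now read the drawing with me. C1 carries one hydrogen, N4 stands between C1 and C2, and C2 carries two methyl groups. Partner B is a five-membered ring with one carbonyl group. C3 is that carbonyl carbon and O6 is its oxygen. Two bonds form, C1-C3 and C2-O6, while C1-N4 drops from a triple to a double bond and C3-O6 drops to a single bond. One convention comes in here: bond orders are Wiberg bond orders in the IAO basis and charges are IAO charges, at B3LYP-D3(BJ)/def2-SVP. You now have two questions. Does one new bond run ahead of the other, and which partner sends electrons to which?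

Take the saddle point. Its optimised structure, with a single imaginary frequency of 317i cm-1, has C1-C3 at 2.15 Å and C2-O6 at 2.35 Å at the transition state. Compare the product: there you find a C1-C3 distance of 1.51 Å at the product end of the path and a C2-O6 distance of 1.44 Å. How far has each bond come? C1-C3 stands at 37% of its change in bond order at the transition state, and C2-O6 stands at 15% of its change in bond order. Along the path C2-O6 lags behind C1-C3. What kind of path is this? Along the path the bonds change in one stage, and this is an early transition state.

Now the electrons. Which partner gives them up? Partner A has given up 0.27 e of charge at the transition state, and partner B has taken up 0.27 e of charge at the transition state.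

Next come the energies. Energies are given in electronic energy at ωB97M-V/def2-TZVP//B3LYP-D3(BJ)/def2-SVP in the gas phase and a barrier is counted from the separated molecules, unless something else is named. What does it cost to bend each partner into the shape of the saddle point? The electronic distortion energy of partner A at B3LYP-D3(BJ)/def2-SVP in the gas phase, 10.2 kcal/mol, and that of partner B, 9.9 kcal/mol, are about the same. What comes back once the two bent partners meet? The calculation gives an electronic interaction energy of -21.9 kcal/mol between the two distorted partners at the transition state at B3LYP-D3(BJ)/def2-SVP in the gas phase.

So how high is the climb? Here you read a barrier of 0.2 kcal/mol at ωB97M-V/def2-TZVP//B3LYP-D3(BJ)/def2-SVP in the gas phase, in electronic energy, above the separated molecules. Your second reference point is the complex, and there the climb comes out as a barrier of 8.4 kcal/mol at ωB97M-V/def2-TZVP//B3LYP-D3(BJ)/def2-SVP in the gas phase, in electronic energy, above the complex of the two partners. And where does the step end? It closes with a -59.9 kcal/mol reaction energy at ωB97M-V/def2-TZVP//B3LYP-D3(BJ)/def2-SVP in the gas phase, in electronic energy, between the separate, relaxed molecules of the two sides.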